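Student: How far does the barrier of this step move between two kinds of calculation, and what do I allow for on a next step of its class?

Tutor: Let us begin with the drawing, `O[C:3]1=[CH:5]O[CH2:9][CH2:6][NH:4]1>>O/[C:3]([C@@H:5]1O[CH2:9]1)=[NH+:4]/[CH2-:6]`, where a hydroxyl group sits on C3, the nitrogen N4 with its hydrogen stands next to C3 on one side, and C5, with one hydrogen and the ring oxygen, stands next to it on the other. In this step a carbon-carbon bond forms, a carbon-carbon bond breaks, a carbon-nitrogen single bond becomes a double bond and a carbon-carbon double bond becomes a single bond; the steps of its class, steps that start from one molecule, taken from a public data set and computed anew, all share this pattern of bonds between the same elements. Membership goes by the changing bonds and by which of them share an atom, not by what else the molecule bears; the largest member has 9 non-hydrogen atoms.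

The reactant is a six-membered ring running from C3 through C5, the oxygen, C9, C6 and N4 back to C3, with a double bond between C3 and C5 and two methylene groups, C9 on the oxygen and C6 on N4. C9-C6 breaks, and this opens the six-membered ring. C9-C5 forms. The oxygen is bonded to both C5 and C9, so a three-membered ring closes. C3-C5 drops to a single bond. The product carries that new ring on C3, which now has a double bond to N4. N4 bears a formal positive charge, and C6, a methylene end with a formal negative charge, is bonded to N4 alone.

Both barriers are electronic energies in the gas phase, counted from the minimum at the reactant end of the path, on geometries from B3LYP-D3(BJ)/def2-SVP. The barrier of this step: 86.3 kcal/mol at B3LYP/def2-SVP; 86.8 kcal/mol at B3LYP-D3(BJ)/def2-SVP; the move, +0.5 kcal/mol. Its class, 38 steps computed alike, has a median of -1.1 kcal/mol for that change, with eight of ten from -2.3 kcal/mol to +0.2 kcal/mol: this step lies over the upper end of that span. A median move of -1.1 kcal/mol is less than the scatter around it: the allowance counts for more than the median; what carries over to a next step computed alike is the barrier at B3LYP/def2-SVP plus the class's median, with an allowance of 1.3 kcal/mol, as an estimate of the barrier at B3LYP-D3(BJ)/def2-SVP: in the class itself that held for eight of ten or more of the steps. This step's own barriers, 86.3 kcal/mol at B3LYP/def2-SVP and 86.8 kcal/mol at B3LYP-D3(BJ)/def2-SVP, differ by 0.5 kcal/mol; once the median is added the distance is 1.6 kcal/mol (the sum: 85.2 kcal/mol): outside the allowance; here the barrier at B3LYP/def2-SVP taken as it is lies nearer than the sum. This step is one of the 38 steps counted.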